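Notes to self on this fork. Bonds to make: the two ends of `CC(C)[N:6]=[N+:7]=[N-:5]`, N6 and N5, each take a new bond to one carbon of the double bond in `C[C:2](C)=[CH:4][N+](=O)[O-]`, C2 or C4. Two bonds form and nothing is drawn as breaking. Reading the drawing: N6 carries the isopropyl group, N5 is the bare terminal nitrogen, and N7 stands between them. N7 has a formal positive charge and N5 a formal negative one. C2 carries two methyl groups, and C4 carries the nitro group and one hydrogen.

The pairing can go two ways. One way is `CC(C)[N:6]=[N+:7]=[N-:5].C[C:2](C)=[CH:4][N+](=O)[O-]>>CC(C)[N:6]1[N:7]=[N:5][C@H:4]([N+](=O)[O-])[C:2]1(C)C`: N6-C2 and N5-C4 form, and the nitro-bearing carbon ends up on the terminal nitrogen. In that product the carbon with the two methyl groups is bonded to the nitrogen with the isopropyl group. The other way is `CC(C)[N:6]=[N+:7]=[N-:5].C[C:2](C)=[CH:4][N+](=O)[O-]>>CC(C)[N:6]1[N:7]=[N:5][C:2](C)(C)[C@H:4]1[N+](=O)[O-]`: N6-C4 and N5-C2 form, and the nitro-bearing carbon ends up on the substituted nitrogen. Either way the product has a five-membered ring. C2-C4 and N6-N7 each drop to a single bond on both paths.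

Open questions: how long are the new bonds at each transition state, how far has each one come, how high is each barrier, and which pairing does the calculation favour?

By bond order is meant the Wiberg bond order in the IAO basis, at B3LYP-D3(BJ)/def2-SVP.

Start with N6-C2 and N5-C4. The optimised structure has 2.07 Å for N6-C2 and 2.17 Å for N5-C4 at the transition state of the nitro-bearing carbon at terminal nitrogen path. How far have these two come? N6-C2 stands at 40% of its change in bond order, and N5-C4 stands at 33% of its change in bond order.

Now the other pairing, N6-C4 and N5-C2. Here the saddle point has 2.11 Å for N6-C4 and 2.02 Å for N5-C2 at the transition state of the nitro-bearing carbon at substituted nitrogen path. And the progress of these two? N6-C4 stands at 33% of its change in bond order, and N5-C2 stands at 44% of its change in bond order.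

On to the energies. Unless something else is named, barriers are counted from the separated molecules and given in electronic energy, in the gas phase, at ωB97M-V/def2-TZVP//B3LYP-D3(BJ)/def2-SVP. Setting the two barriers next to each other, from the nitro-bearing carbon at substituted nitrogen path to the nitro-bearing carbon at terminal nitrogen path the barrier in electronic energy above the separated molecules at ωB97M-V/def2-TZVP//B3LYP-D3(BJ)/def2-SVP in the gas phase goes down by 2.0 kcal/mol, from 19.8 kcal/mol to 17.8 kcal/mol. On the fork from the top of these notes, the nitro-bearing carbon at terminal nitrogen path is favoured over the nitro-bearing carbon at substituted nitrogen path, of the paths computed.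

What differs between the two saddle points? Back to the geometry, one question at a time, beginning with the two new bonds on each path. N5-C4 at the transition state of the nitro-bearing carbon at terminal nitrogen path, 2.17 Å, is longer than N6-C2, 2.07 Å, whereas N5-C2 at the transition state of the nitro-bearing carbon at substituted nitrogen path, 2.02 Å, is shorter than N6-C4, 2.11 Å. Where along the path do the saddle points lie? The transition state is early in both paths.

And the two ring products? The reaction energy in electronic energy between the separate, relaxed molecules of the two sides at ωB97M-V/def2-TZVP//B3LYP-D3(BJ)/def2-SVP in the gas phase on the nitro-bearing carbon at substituted nitrogen path, -33.4 kcal/mol, is lower than that on the nitro-bearing carbon at terminal nitrogen path, -28.6 kcal/mol.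

One last comparison of the barriers, for later reading: the barrier in electronic energy above the separated molecules at B3LYP-D3(BJ)/def2-SVP in the gas phase on the nitro-bearing carbon at substituted nitrogen path, 12.9 kcal/mol, and that on the nitro-bearing carbon at terminal nitrogen path, 12.4 kcal/mol, are about the same.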